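Could you walk me through `C[Si](C)(C)[C:5]1=[CH:6][CH2:1][S:9](=O)(=O)[C@@H:2]1C>>C[Si](C)(C)/[C:5](=[CH:2]/C)[CH:6]=[CH2:1].O=[S:9]=O`: which bonds change, and how high is the barrier?

Start with the bonds. Two bonds break, C2-S9 and C1-S9, and both are bonds to the sulfur. No bond forms between atoms that were apart in the reactant. The remaining changes are changes of order within the carbon framework: C2-C5 rises to a double bond, C6-C1 rises to a double bond, and C5-C6 drops to a single bond.

Now look at the reactant, `C[Si](C)(C)[C:5]1=[CH:6][CH2:1][S:9](=O)(=O)[C@@H:2]1C`. Its ring is five-membered and runs S9, C1, C6, C5, C2 and back to S9. S9 carries two oxygen atoms, each doubly bonded to it. C1 is a methylene group. C6 carries one hydrogen and is doubly bonded to C5, and C5 carries the trimethylsilyl group. C2 carries a hydrogen and a methyl group, and it is the one stereocentre of the molecule as drawn. The two carbons joined to S9 are C1 and C2, and neither belongs to the C5-C6 double bond.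

Take S9 out with its two oxygen atoms and the ring is open. What remains is a chain of four carbons: C1, C6, C5, C2. Its ends, C1 and C2, have each given up a bond to S9, and each takes a second bond to its carbon neighbour. C5 and C6 then stand joined by a single bond. The result is the diene `[CH2:1]=[CH:6]/[C:5](=[CH:2]\C)[Si](C)(C)C`, in which the double bonds C6-C1 and C2-C5 are linked through C5-C6. The trimethylsilyl group stays on C5 and the methyl group stays on C2, which is now a doubly bonded carbon. S9 leaves with both oxygen atoms as `O=S=O`, so one molecule gives two.

How high is the barrier of this step?

Each number in a solvent rests on single points at the gas-phase geometries, in electronic energy at B3LYP-D3(BJ)/def2-SVP, and is set against the gas phase; the barrier is counted from the minimum at the reactant end of the path; up to 0.5 kcal/mol counts as about the same.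

For this loss of S9 with its oxygen atoms, the calculation finds a barrier of 22.4 kcal/mol in the gas phase.

In acetonitrile the conductor-like model raises the barrier by 2.2 kcal/mol and SMD raises it by 2.2 kcal/mol.

In toluene the conductor-like model raises the barrier by 1.3 kcal/mol and SMD raises it by 1.2 kcal/mol.

Acetonitrile leaves the barrier 0.9 kcal/mol above where toluene leaves it, both in the conductor-like model.

By charge is meant the IAO charge.

The labelled atoms are C1, C2, C5, C6 and S9 of the drawn ring, and the bonds that change at them are C2-S9, C1-S9, C2-C5, C6-C1 and C5-C6.

At the transition state the labelled atoms bear 0.66 e less charge, signs aside, than at the reactant end of the path.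

In every 100 steps computed alike whose labelled atoms bear over 0.10 e less charge, signs aside, at the transition state, acetonitrile in the conductor-like model lowers the barrier in 31, raises it in 32 and leaves it about the same in 37: this step belongs to the 32 with the higher barrier; in SMD acetonitrile raises this step's barrier. With the geometries unchanged, a better level, ωB97M-V/def2-TZVP, gives this step a gas-phase barrier of 37.9 kcal/mol.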